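Here is the step as drawn: `CCOC(=O)C1CC[N:4]([C@H]2[C@H](O)[C@H](n3ccc(=O)[nH]c3=O)O[C@@H]2CO)CC1.[CH3:9][Cl:6]>>CCOC(=O)[C@H]1CC[N@@+:4]([C@H]2[C@H](O)[C@H](n3ccc(=O)[nH]c3=O)O[C@@H]2CO)([CH3:9])CC1.[Cl-:6]`. Look at the nitrogen first. N4 sits in a saturated ring, and the ring carbon opposite it bears the ethyl ester. The remaining bond of N4 goes to a carbon of the sugar ring. That sugar carbon has a hydroxyl-bearing carbon on one side and the carbon with the hydroxymethyl group on the other. C9 carries three hydrogens and Cl6. On the right-hand side, N4 has four carbon neighbours and a formal positive charge, and Cl6 is a chloride ion. So N4-C9 forms and C9-Cl6 breaks. In kind, the step is a displacement of halide from an alkyl halide by a tertiary amine.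

A chemist asking for the barrier of this step has to ask two things back. What kind of energy is meant, and from where is it counted?

For this step, the scale is gas-phase electronic energy, from the separate molecules, unless said otherwise. The neural network potential OrbMol v2 gave both geometries and energies. The saddle point of this step carries a 26.4 kcal/mol barrier, in electronic energy, above the separated molecules. A single initial conformer lies behind the barrier.

Now the kind of energy. The treatment of low modes after Grimme gives each vibration an entropy between that of a harmonic oscillator and that of a free rotor, closer to the rotor the softer the vibration, while zero-point energy and enthalpy stay harmonic. Free energy (1 atm, 298 K, low modes treated after Grimme) instead of electronic energy raises the barrier counted from the separated molecules by 13.4 kcal/mol. The same saddle point then carries a 39.8 kcal/mol barrier, in free energy, above the separate molecules.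

Now the zero. With two molecules there are two candidates: the pair lying apart, or the pair lying together as one unit. The electronic barrier is 3.1 kcal/mol higher from the complex of both partners than from the separated molecules. The figure for the saddle point is then a 29.5 kcal/mol barrier, in electronic energy, above the complex of the two partners. Its free-energy partner is a 33.0 kcal/mol barrier, in free energy, above the complex of both partners. The potential mimics ωB97M-V with def2-TZVPD.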